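Let us put the structures on the board and begin with what the forecaster could see, and what not. It saw the reactant `C[CH:3]([NH:1][CH2:6]N)[CH2:4]O` and the two products `C[CH-:3]/[NH+:1]=[CH:6]\N` and `O[CH3:4]`, the list of bonds that change, and the method to be used. It saw no energy, no distance and no bond order from the calculation.

What do the drawings alone tell us? H6 sits on C6 in the reactant and on C4 in the product. C6-H6 breaks, C4-H6 forms, and C3-C4 breaks, so C4 leaves with its hydroxyl group as a separate small molecule. What stays is drawn with a negative formal charge on C3 and a positive one on N1. The reacting atoms close a ring of five atoms at the saddle point: H6, C6, N1, C3 and C4.

Now the forecast. The forecaster pictured H6 moving as a hydride while the carbon-carbon bond gives way in the same event. It reasoned that the amino group on C6 should help the hydride to leave. It thought that C3 would get no support beyond its charged neighbour, since it carries only a methyl group. The forecaster judged that the charge-separated product would lie high without a medium around it, so the saddle point should come late. The forecaster concluded that the barrier should stand above that of an ordinary hydride shift. For the two bonds to H6 it expected nearly equal partial bonds, as it assumed for a transfer from carbon to carbon.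

We turn to the optimised saddle point, and we start with the geometry around H6. On the forming side we find a C4-H6 distance of 1.48 Å at the transition state. The forecast of 1.40 Å for C4-H6 came out 0.08 Å too short, which counts as a hit. On the breaking side the structure has a C6-H6 distance of 1.34 Å. For this bond, the forecast of 1.38 Å for C6-H6 came out 0.04 Å too long, which counts as a hit. The third bond of the ring stands at a C3-C4 distance of 2.60 Å, against a C3-C4 distance of 1.53 Å at the reactant end of the path.

How does the molecule move across the top? The saddle point has a single imaginary frequency of 1250i cm-1. Within that mode, of the stretching of the three forming and breaking bonds in the imaginary mode, C4-H6 makes up 52%, and of the stretching of the three forming and breaking bonds in the imaginary mode, C6-H6 makes up 47%.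

How far have the bonds come? A word on the bookkeeping: the bond orders are of Wiberg's kind, in the IAO basis and the charges are IAO charges, at B3LYP-D3(BJ)/def2-SVP. By that count, C4-H6 has covered 45% of the way to its product bond order at the transition state, and C6-H6 has covered 44% of the way to its product bond order. For the carbon-carbon bond, C3-C4 has covered 70% of the way to its product bond order. Over the set, the three forming and breaking bonds have made 53% of their change in bond order on average. As to where the saddle point lies on the path: the blind forecast that the transition state would be late does not hold: the saddle point is central.

What remains is the height. The convention for the energies: the level is M06-2X/def2-TZVP//B3LYP-D3(BJ)/def2-SVP in the gas phase and the energies are given in electronic energy, unless something else is named; a barrier is counted from the minimum at the reactant end of the path. The climb from `CC(CO)NCN` comes out as a barrier of 89.1 kcal/mol in electronic energy above the minimum at the reactant end of the path at M06-2X/def2-TZVP//B3LYP-D3(BJ)/def2-SVP in the gas phase. On the height, then, the blind forecast of 62.0 kcal/mol for the barrier in electronic energy above the minimum at the reactant end of the path at M06-2X/def2-TZVP//B3LYP-D3(BJ)/def2-SVP in the gas phase came out 27.1 kcal/mol too low.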